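`COC[C:7](=[CH2:6])[CH2:2][O:3][C:1](SC)=[S:9]>>COC[C:7]([CH2:6][S:9][C:1](SC)=[O:3])=[CH2:2]`

`CS[C:1]([O:3][CH2:2][C:7](C1CC1)=[CH2:6])=[S:9]>>CS[C:1](=[O:3])[S:9][CH2:6][C:7](C1CC1)=[CH2:2]`

As drawn, from left to right, either reaction is a [3,3] rearrangement of an O-allylic thiono compound to the S-allylic thiolo compound, drawn as one step.

One change separates the two structures: the group on C7 is methoxymethyl in the methoxymethyl member and cyclopropyl in the cyclopropyl member. Methoxymethyl is attached through its methylene carbon, with the ether oxygen one atom further out; cyclopropyl is attached through one carbon of its three-membered ring. The rest of the drawing is shared. Each reactant has an allyl frame of C6, C7 and C2, with the double bond between C7 and C6. C2 carries O3, and O3 is joined to C1. C1 bears S9 as a thiocarbonyl sulfur and also carries a methylthio group. In both reactions S9-C6 forms and O3-C2 breaks. C1-O3 rises to a double bond, S9-C1 drops to a single bond, C2-C7 rises to a double bond, and C7-C6 drops to a single bond. The varied group sits on neither of the bonds that form or break: its atom C7 stands next to C2 and next to C6. Each product has a terminal double bond from C7 to C2, with C6 carrying S9. C1 is now a carbonyl carbon with O3, bonded to S9 and the methylthio group.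

Two barriers that lie 1.0 kcal/mol or less apart count as too close to call; the geometries come from B3LYP-D3(BJ)/def2-SVP for both kinds of energy, the harmonic frequencies from the same level; for either member a barrier is the height above the reactant at its lowest located minimum; the level B3LYP-D3(BJ)/def2-SVP and the gas phase apply to every barrier here; a free energy here means 298.15 K and an ideal gas at 1 atm for every molecule.

The methoxymethyl member comes to a barrier of 26.2 kcal/mol in electronic energy, the cyclopropyl member to one of 23.8 kcal/mol, a gap of 2.4 kcal/mol with the cyclopropyl member as the lower.

For the methoxymethyl member the barrier in free energy is 23.7 kcal/mol, for the cyclopropyl member it is 23.3 kcal/mol; at 0.4 kcal/mol apart the two are too close to call.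

The change from electronic energy to free energy moves the methoxymethyl member's barrier by -2.5 kcal/mol and the cyclopropyl member's by -0.5 kcal/mol; the cyclopropyl member's barrier less the methoxymethyl member's makes a gap of -2.4 kcal/mol before the change and of -0.4 kcal/mol after, a move of 2.0 kcal/mol.

Over 143 counted pairs, made of 121 reactions of this class, barriers move by 0.8 kcal/mol in the median, gaps by 0.5 kcal/mol, each taken without its sign; in eight of ten pairs the gap moves by 1.1 kcal/mol at most; counted over the 79 pairs whose gap is called in electronic energy: the same order in free energy in 61, the other order in none, too close to call in 18; this pair is one of those counted.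

For a further pair of this class, the gap in free energy is usually found within 1.1 kcal/mol of the gap in electronic energy; against a gap's 0.5 kcal/mol, a barrier's own median move is 0.8 kcal/mol: more, but not twice as much; what is counted is what the change of the kind of energy does to a pair's gap, not the error of the harmonic treatment.

Here the gap moves by 2.0 kcal/mol, which is beyond the allowance of 1.1 kcal/mol; and the order that is called in electronic energy cannot be called in free energy.

How often such an estimate holds was counted on some computed cases of the class; for further cases it may hold less often.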